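Two bonds have to be made in `C/[N:3]=[N+:4](\C)[N-:2]c1ccc(Br)cc1.Br[C:1]#[CH:7]>>C[N:3]1[N:4](C)[N:2](c2ccc(Br)cc2)[C:1](Br)=[CH:7]1`: N3-C7 and N2-C1, and no bond has to be broken. N3, N4 and N2 form a chain of three nitrogen atoms. N4, in the middle, carries the formal positive charge, and N2 carries the formal negative charge and the bromophenyl group. N3 and N4 each bear a methyl group. In the alkyne, C1 bears bromine and C7 bears hydrogen. N3 therefore bonds to the carbon bearing hydrogen, and N2 bonds to the carbon bearing bromine. N3-N4 drops to a single bond. C7-C1, drawn as a triple bond in the alkyne, stands as a double bond in the product. The product holds a five-membered ring of N3, N4, N2, C1 and C7, and its drawing carries no formal charges.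

The step drawn here, read from left to right, is a 1,3-dipolar cycloaddition of an azimine to an alkyne.

The saddle point and the minima on both sides were optimised at B3LYP-D3(BJ)/def2-SVP, and at that saddle point the reacting atoms form a ring of five atoms. Each other level here is a single point on those geometries: M06-2X/6-31G(d), ωB97M-V/def2-TZVP and ωB97X-D/def2-TZVP. How high is the barrier at each of these levels? How far does it differ from the value at the level of the geometry? What reaction energy does each level assign to the step?

Energies are given in electronic energy at B3LYP-D3(BJ)/def2-SVP in the gas phase, unless something else is named, and a barrier is counted from the separated molecules. The shifts come first, one single point at a time. For the first single point, going from B3LYP-D3(BJ)/def2-SVP to M06-2X/6-31G(d)//B3LYP-D3(BJ)/def2-SVP, in electronic energy in the gas phase, raises the barrier, counted from the separated molecules, by 1.5 kcal/mol. For the second single point, going from B3LYP-D3(BJ)/def2-SVP to ωB97M-V/def2-TZVP//B3LYP-D3(BJ)/def2-SVP, in electronic energy in the gas phase, raises the barrier, counted from the separated molecules, by 4.2 kcal/mol. For the third single point, going from B3LYP-D3(BJ)/def2-SVP to ωB97X-D/def2-TZVP//B3LYP-D3(BJ)/def2-SVP, in electronic energy in the gas phase, raises the barrier, counted from the separated molecules, by 6.9 kcal/mol.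

The barriers themselves come next, in the same order of levels. In the calculation, with the saddle point and the minima on both sides kept as optimised at B3LYP-D3(BJ)/def2-SVP, the barrier in electronic energy above the separated molecules in the gas phase comes to 11.1 kcal/mol at B3LYP-D3(BJ)/def2-SVP, 12.5 kcal/mol at M06-2X/6-31G(d), 15.2 kcal/mol at ωB97M-V/def2-TZVP and 17.9 kcal/mol at ωB97X-D/def2-TZVP.

Now the reaction energies, again level by level. The calculation assigns the step as drawn a reaction energy in electronic energy between the separate, relaxed molecules of the two sides at B3LYP-D3(BJ)/def2-SVP in the gas phase that comes to -58.6 kcal/mol. Next comes a reaction energy in electronic energy between the separate, relaxed molecules of the two sides at M06-2X/6-31G(d)//B3LYP-D3(BJ)/def2-SVP in the gas phase that comes to -63.1 kcal/mol. The third entry is a reaction energy in electronic energy between the separate, relaxed molecules of the two sides at ωB97M-V/def2-TZVP//B3LYP-D3(BJ)/def2-SVP in the gas phase that comes to -60.4 kcal/mol. The fourth entry is a reaction energy in electronic energy between the separate, relaxed molecules of the two sides at ωB97X-D/def2-TZVP//B3LYP-D3(BJ)/def2-SVP in the gas phase that comes to -57.7 kcal/mol.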